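Student: Here is the step I am trying to read: `Fc1c(F)c(F)c(C[C:1]#[CH:9])c(F)c1F.C[S:6][OH:3]>>C[S@:6](/[CH:9]=[CH:1]/Cc1c(F)c(F)c(F)c(F)c1F)=[O:3]`. What has to happen to get from the left side to the right, and how does it go?

Tutor: Two bonds have to be made, C1-H3 and C9-S6, and one has to be broken, O3-H3. Start with the left side. The alkyne carbons are C1 and C9. C9 is the terminal carbon and keeps its own hydrogen, and C1 carries the methylene group that links it to the ring. That six-membered ring bears five fluorine atoms, and none of its bonds stands among those that change. In the small partner, S6 holds a methyl group and O3, and H3 stands on O3. On the right side, S6 holds the methyl group, O3 and C9, the former H3 stands on C1, the S6-O3 bond has gone from single to double, and C1 and C9 are joined by a double bond where the left side draws a triple bond. The hydrogen H3 therefore changes partners from O3 to C1, and S6 takes C9 as a new partner.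

The step drawn here, read from left to right, is a syn addition of a sulfenic acid to an alkyne over five centres, giving the vinyl sulfoxide.

Two conventions come in now, ahead of the numbers. Energies are given in electronic energy at B3LYP-D3(BJ)/def2-SVP in the gas phase, unless something else is named, and a barrier is counted from the complex of the two partners. By bond order is meant the Wiberg bond order in the IAO basis.

Now walk along the path. Look at H3 with its neighbours O3 and C1, and at the pair S6 and C9: in the calculation, at 45% of the stretch of the path in which the bonds change the electronic energy at B3LYP-D3(BJ)/def2-SVP in the gas phase is 21.0 kcal/mol above the complex of the two partners, with C1-H3 at 1.47 Å (bond order 0.34), C9-S6 at 2.33 Å (0.42), O3-H3 at 1.14 Å (0.54).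

Where does the transition state lie? 45% of the stretch of the path in which the bonds change lies before the transition state. Counted by the bonds, the three forming and breaking bonds have made 40% of their change in bond order at the transition state, on average: by that measure (under 40% early, over 60% late) it is central; where it lies on the way, in per cent of the stretch, is another measure.

How high is the transition state above the complex? The calculation gives a 21.0 kcal/mol barrier at B3LYP-D3(BJ)/def2-SVP in the gas phase, in electronic energy, above the complex of the two partners. Beside it stands a 22.8 kcal/mol barrier at ωB97M-V/def2-TZVP//B3LYP-D3(BJ)/def2-SVP in the gas phase, in electronic energy, above the complex of the two partners.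

Along the path the bonds change in one stage. Do O3-H3 and C1-H3, the two bonds of H3, change together or one after the other? Along the path O3-H3 and C1-H3 change together. How do the two stand at the transition state? O3-H3 and C1-H3 are about equally far along at the transition state. And C9-S6, the new bond at sulfur: where along the stretch does it reach the middle of its change? C9-S6 reaches half of its change at 46% of the stretch of the path in which the bonds change.

Next, look again at C1-H3, C9-S6 and O3-H3: in the optimised path, at 97% of the stretch of the path in which the bonds change the electronic energy at B3LYP-D3(BJ)/def2-SVP in the gas phase is 5.4 kcal/mol below the complex of the two partners, with C1-H3 at 1.10 Å (bond order 0.86), C9-S6 at 1.88 Å (0.82), O3-H3 at 1.87 Å (0.06).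

From the point at 97% of that stretch the energy has 8.8 kcal/mol yet to fall to the minimum at the product end of the path. The step comes with a -14.2 kcal/mol reaction energy at B3LYP-D3(BJ)/def2-SVP in the gas phase, in electronic energy, between the minima at the two ends of the path. A basis as small as def2-SVP describes oxidised sulfur poorly. With the geometries unchanged, a better level, ωB97M-V/def2-TZVP, gives this step a reaction energy of -23.7 kcal/mol.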